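`O=Cc1n[cH:9][cH:3]o1>>[O-]C=C1[N+]#[C:9][CH2:3]O1` is the first reaction and `N[C:10]1=[N:11][O:5][C:4](=O)C1>>N[C@@:10]12C[C:4](=O)[N:11]1[O:5]2` is the second reaction. Question for these notes: when the carbon-to-carbon hydrogen shift on the aldehyde-bearing oxazole ring and the heavy-atom ring contraction of the amino-bearing ring with the nitrogen-oxygen bond are each taken from electronic energy through to free energy, how far apart do the two barriers lie at the start and at the end, and which one stands the higher?

Start with the first reaction and its reactant, `O=Cc1n[cH:9][cH:3]o1`. It is a five-membered ring holding one oxygen, one nitrogen and three carbons. The carbon between the oxygen and the nitrogen bears an aldehyde group. The other two ring carbons are C9 and C3. C9 is bonded to the nitrogen and carries H9. C3 is bonded to the ring oxygen and carries a hydrogen of its own. Bonds to hydrogen, by count, three: the aldehyde one, the one from C9 to H9, and the one on C3. C9-H9 breaks and C3-H9 forms, a hop of one hydrogen between two neighbouring ring carbons. C9-C3 drops to a single bond. At the saddle point the reacting atoms C9, H9 and C3 form a ring of three atoms. The product is `[O-]C=C1[N+]#[C:9][CH2:3]O1`. The ring still has five atoms. C3 now holds two hydrogens and is a methylene carbon between C9 and the ring oxygen. C9 holds no hydrogen and is drawn with a triple bond to the nitrogen, which bears a formal positive charge. The former aldehyde oxygen is drawn singly bonded, with a formal negative charge, and its carbon is now joined to the ring by a double bond.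

Now the second reaction, reactant `N[C:10]1=[N:11][O:5][C:4](=O)C1`. Again a five-membered ring, going round: C10, N11, O5, C4 and an unlabelled methylene carbon bonded back to C10. C10 bears an amino group and is drawn with a double bond to N11. N11 is bonded to O5, and O5 is bonded to C4. C4 bears a carbonyl oxygen outside the ring. Bonds to hydrogen: two on the amino nitrogen and two on the methylene carbon, four by count, and all four are drawn unchanged in the product. C4-O5 breaks. C4-N11 forms and C10-O5 forms. C10-N11 drops to a single bond. The nitrogen-oxygen bond is drawn on both sides of the arrow. At the saddle point the reacting atoms C4, N11, C10 and O5 form a ring of four atoms. The product is `N[C@@:10]12C[C:4](=O)[N:11]1[O:5]2`, two rings fused along the bond from C10 to N11. One ring has four atoms: C10, the methylene carbon, C4 and N11, with the carbonyl carbon now bonded to nitrogen. The other ring has three atoms: C10, N11 and O5. C10 ends with four single bonds, to the amino nitrogen, the methylene carbon, N11 and O5, and is drawn as a stereocentre. The drawing carries no formal charge.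

Alike, from the drawings: each reactant is one five-membered ring with one nitrogen, one oxygen and a carbonyl group, and each product holds the same atoms as its reactant. Unlike: in the first reaction nitrogen and oxygen are kept apart by a carbon, in the second reaction they are bonded to each other. The first reaction keeps its ring of five and ends with formal charges drawn; the second reaction trades its ring of five for a ring of four fused to a ring of three. One bond forms and one breaks in the first reaction; two form and one breaks in the second reaction.

Read off the two sets of changing bonds, in the first reaction a hydrogen is among the atoms whose bonds form or break, in the second reaction none is; both start from one molecule and end as one.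

All barriers here stand at ωB97M-V/def2-TZVP on geometries from B3LYP-D3(BJ)/def2-SVP in the gas phase; each barrier is counted from the minimum at the reactant end of the path. Temperature 298.15 K; zero-point and thermal terms from a frequency calculation at B3LYP-D3(BJ)/def2-SVP. From electronic energy to free energy, the first reaction's barrier in kcal/mol reads 78.9 (electronic energy), 75.1 (zero-point energy added), 75.2 (enthalpy), 75.0 (free energy, harmonic, 1 atm), 75.0 (free energy, low modes after Grimme, 1 M). From electronic energy to free energy, the second reaction's barrier in kcal/mol reads 78.8 (electronic energy), 76.8 (zero-point energy added), 76.7 (enthalpy), 77.0 (free energy, harmonic, 1 atm), 77.0 (free energy, low modes after Grimme, 1 M). A move of the standard state from 1 atm to 1 M changes neither free-energy barrier: one species goes in and one saddle point comes out in each reaction. The low modes' treatment after Grimme moves the first reaction's barrier by 0.0 and the second's by 0.0 kcal/mol in the last step, apart from the standard state.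

H9 leaves one ring carbon and lands on the neighbouring ring carbon, and among the 830 reactions from one molecule, where a hydrogen goes from carbon to carbon, the zero-point step has a median of -3.7 and its first and last tenth at -5.2 and -2.7 kcal/mol: the first reaction's, -3.8 kcal/mol, lies between these two tenths. For the four-atom swap among C4, N11, C10 and O5, the second reaction's zero-point step, -2.0 kcal/mol, lies between the first and the last tenth of the 2,894 reactions from one molecule with no hydrogen among the atoms whose bonds form or break, whose changing bonds close a ring of four: median -1.9, first and last tenth -3.3 and -0.8 kcal/mol. With the hydrogen shift set next to the heavy-atom ring contraction, adding zero-point energy moves the first reaction's barrier by -3.8 and the second reaction's by -2.0 kcal/mol: the first reaction's step is the lower by 1.8 kcal/mol. Counting bonds to hydrogen off the drawings gives three in the aldehyde-bearing ring and four in the amino-bearing ring, and the first reaction has three modes above 2,500 cm-1 in the reactant and two at the saddle point; the second has four and four; in both the first count equals the number of bonds to hydrogen atoms. C9-H9, a bond to hydrogen, breaks on the way, and of the two zero-point steps the modes above 2,500 cm-1 give -4.7 in the first reaction and -0.1 kcal/mol in the second, 4.6 kcal/mol apart, the lower in the first reaction; all other modes together give +0.9 in the first and -1.9 kcal/mol in the second. In the computed set of pairs, the zero-point step is the lower where a hydrogen is among the atoms whose bonds form or break, as in 79 of 100 pairs of this kind. In the first reaction the bond to hydrogen that is being broken has lost its stiff stretch at the saddle point: that motion has become the way over the barrier; half a quantum of a stretch near 3,000 cm-1, some 4 kcal/mol, is no longer there to be paid. Back to the hydrogen shift and the ring contraction of the opening question: the two barriers, within 1.0 kcal/mol of each other in electronic energy, lie 2.0 kcal/mol apart in free energy (low modes after Grimme, 1 M), the second reaction's the higher.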